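A: Here is the step: `C/[CH:7]=[NH+:3]/[C-:8]=[CH:2]\[CH3:1]>>C[CH:7]([NH:3][C:8]#[CH:2])[CH3:1]`. On the left, C7 carries a hydrogen and a methyl group and is doubly bonded to N3, which carries a hydrogen and the positive formal charge. N3 is also bonded to C8, which has the negative formal charge and a double bond to C2. C2 carries a hydrogen and the methyl carbon C1.

B: And on the right?

A: C1 now sits on C7, which holds two methyl groups. The C7-C1 bond forms and the C1-C2 bond breaks, so a methyl group passes from C2 to C7. C7-N3 drops to a single bond, and C8-C2 is drawn as a triple bond.

B: Where does the geometry come from?

A: The saddle point and the minima on both sides were optimised at B3LYP-D3(BJ)/def2-SVP in the gas phase. Every other level is a single point on those geometries.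

B: Then three questions are open. How high is the barrier to this methyl shift? What does each other level give on those geometries? And how large is each shift, and in which direction?

A: Unless something else is named, an energy here is an electronic energy at B3LYP-D3(BJ)/def2-SVP in the gas phase, and a barrier is counted from the minimum at the reactant end of the path. The calculation finds a 59.7 kcal/mol barrier in electronic energy above the minimum at the reactant end of the path at B3LYP-D3(BJ)/def2-SVP in the gas phase.

B: And the single points?

A: The first of them gives a 61.7 kcal/mol barrier in electronic energy above the minimum at the reactant end of the path at B3LYP/def2-SVP//B3LYP-D3(BJ)/def2-SVP in the gas phase. Next comes a 58.3 kcal/mol barrier in electronic energy above the minimum at the reactant end of the path at M06-2X/def2-TZVP//B3LYP-D3(BJ)/def2-SVP in the gas phase. The last one brings a 56.9 kcal/mol barrier in electronic energy above the minimum at the reactant end of the path at ωB97M-V/def2-TZVP//B3LYP-D3(BJ)/def2-SVP in the gas phase.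

B: What about the two ends of the path?

A: For the optimised structures, the methyl shift comes with a reaction energy of -25.3 kcal/mol in electronic energy between the minima at the two ends of the path at B3LYP-D3(BJ)/def2-SVP in the gas phase. The single points give a reaction energy of -24.7 kcal/mol in electronic energy between the minima at the two ends of the path at B3LYP/def2-SVP//B3LYP-D3(BJ)/def2-SVP in the gas phase. Next stands a reaction energy of -32.9 kcal/mol in electronic energy between the minima at the two ends of the path at M06-2X/def2-TZVP//B3LYP-D3(BJ)/def2-SVP in the gas phase. The last entry is a reaction energy of -32.7 kcal/mol in electronic energy between the minima at the two ends of the path at ωB97M-V/def2-TZVP//B3LYP-D3(BJ)/def2-SVP in the gas phase.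

B: Now the barrier shifts, in the same sequence. What does the dispersion term do?

A: At B3LYP-D3(BJ)/def2-SVP, in electronic energy, the D3(BJ) dispersion term lowers the barrier, counted from the minimum at the reactant end of the path, by 2.0 kcal/mol.

B: And the remaining two levels?

A: In electronic energy in the gas phase, the change from B3LYP-D3(BJ)/def2-SVP to M06-2X/def2-TZVP//B3LYP-D3(BJ)/def2-SVP lowers the barrier, counted from the minimum at the reactant end of the path, by 1.3 kcal/mol. In electronic energy in the gas phase, the change from B3LYP-D3(BJ)/def2-SVP to ωB97M-V/def2-TZVP//B3LYP-D3(BJ)/def2-SVP lowers the barrier, counted from the minimum at the reactant end of the path, by 2.8 kcal/mol.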